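Which bonds have to be made and broken in the step `CC(C)(C1OCCO1)[CH:4]=[O+:6][BH3-:1]>>CC(C)(C1OCCO1)[CH2:4][O:6][BH2:1]`, and what sits at the reacting atoms? H1-C4 has to be made and B1-H1 has to be broken. As drawn, from left to right, this step is a hydride shift from boron to carbon in the Lewis adduct of a borane and a carbonyl compound. The reactant is an adduct in which O6 is bonded to B1 and drawn with a double bond to C4. O6 carries a formal positive charge and B1 a formal negative charge. B1 bears three hydrogens, H1 among them. C4 bears one hydrogen and one carbon substituent. That carbon bears two methyl groups and a five-membered ring of three carbons and two oxygens, attached through the ring carbon that stands between the two oxygens. H1 passes from B1 to C4, and C4-O6 drops to a single bond. The product has two hydrogens on C4, H1 among them, and two hydrogens on B1, and its drawing carries no formal charges. As its zero a barrier has the reactant at its lowest located minimum; no structure was relaxed in a solvent model: each such model acts on the gas-phase geometries as they are; the barriers told here are electronic energies, all at B3LYP-D3(BJ)/def2-SVP. For this step the calculation gives a barrier of 18.0 kcal/mol in a conductor-like polarizable continuum model of acetonitrile and of 18.5 kcal/mol in the SMD (solvation model based on density) continuum model of acetonitrile: the change of model shifts the barrier by +0.5 kcal/mol. With 257 steps of this class counted, this change of model moves the barrier by +0.6 kcal/mol in the median; +0.3 kcal/mol to +0.8 kcal/mol covers eight of ten steps; this step is one of the counted; it lies within that span. With a further step of the class in view, the class's rule gives that step's barrier in the SMD model of acetonitrile as the one in the conductor-like model of acetonitrile plus 0.6 kcal/mol, in most cases within 0.3 kcal/mol (so far does the span reach from its median); the margin speaks of the shift alone and leaves open whether either model is right. Carried out on this step, the rule gives 18.0 kcal/mol plus 0.6 kcal/mol, that is 18.6 kcal/mol, while the SMD model of acetonitrile gives 18.5 kcal/mol; the two lie 0.1 kcal/mol apart, inside the margin; without the 0.6 kcal/mol of the rule the gap is 0.5 kcal/mol.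

How often such an estimate holds was counted on some computed cases of the class; for further cases it may hold less often.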